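`C/[CH:4]=[N:3]/[C:8](O)=[CH:2]\C`

The ring in which the bonds change consists of four atoms, C4, N3, C8 and C2, and it is the ring of the reacting atoms at the saddle point. In the open chain `C/[CH:4]=[N:3]/[C:8](O)=[CH:2]\C` these atoms stand in a row: C4 is doubly bonded to N3, N3 is singly bonded to C8, and C8 is doubly bonded to C2. C8 carries the hydroxyl group, while C4 and C2 each carry one methyl group and one hydrogen. The two ends of the row, C4 and C2, are not bonded to each other. In `C[CH:4]1[N:3]=[C:8](O)[CH:2]1C` they are. The bond C4-C2 forms, and a cyclic product results. Along with this, C4-N3 drops to a single bond, C8-N3 rises to a double bond, and C8-C2 drops to a single bond. One bond forms and none breaks; the remaining three only exchange their orders.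

Two questions are open. How high is the barrier of this ring closure? How far does the number depend on the level at which the energy is evaluated? The saddle point and the minima on both sides of it were optimised at B3LYP-D3(BJ)/def2-SVP in the gas phase, and every other level enters as a single point on those structures. The convention comes before any number: unless something else is named, an energy here is an electronic energy at B3LYP-D3(BJ)/def2-SVP in the gas phase, and a barrier is counted from the minimum at the reactant end of the path. For the closure of the chain the calculation finds a 36.1 kcal/mol barrier in electronic energy above the minimum at the reactant end of the path at B3LYP-D3(BJ)/def2-SVP in the gas phase. The energy balance between the two ends of the path is a reaction energy of -1.0 kcal/mol in electronic energy between the minima at the two ends of the path at B3LYP-D3(BJ)/def2-SVP in the gas phase.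

What remains of these numbers when the dispersion correction is left out? The single points then yield a 36.9 kcal/mol barrier in electronic energy above the minimum at the reactant end of the path at B3LYP/def2-SVP//B3LYP-D3(BJ)/def2-SVP in the gas phase, beside a reaction energy of -0.5 kcal/mol in electronic energy between the minima at the two ends of the path at B3LYP/def2-SVP//B3LYP-D3(BJ)/def2-SVP in the gas phase. As for the shift, in electronic energy in the gas phase, the change from B3LYP-D3(BJ)/def2-SVP to B3LYP/def2-SVP//B3LYP-D3(BJ)/def2-SVP moves the barrier, counted from the minimum at the reactant end of the path, by 0.8 kcal/mol, which counts as about the same.

What does the third level give? Here the computed values are a 35.7 kcal/mol barrier in electronic energy above the minimum at the reactant end of the path at ωB97M-V/def2-TZVP//B3LYP-D3(BJ)/def2-SVP in the gas phase and a reaction energy of -5.2 kcal/mol in electronic energy between the minima at the two ends of the path at ωB97M-V/def2-TZVP//B3LYP-D3(BJ)/def2-SVP in the gas phase. Set against the level of the geometries, in electronic energy in the gas phase, the change from B3LYP-D3(BJ)/def2-SVP to ωB97M-V/def2-TZVP//B3LYP-D3(BJ)/def2-SVP moves the barrier, counted from the minimum at the reactant end of the path, by 0.4 kcal/mol, which counts as about the same.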